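`C[C:4](=O)[CH:2](C)/[CH:7]=[CH:3]\C`

Look at the bonds C7-C4, C3-C2, C2-C4 and C7-C3 in `C[C:4](=O)[CH:2](C)/[CH:7]=[CH:3]\C>>C[C:4](=O)[CH:7]1[CH:3](C)[CH:2]1C`: which of them have to be made, and which broken? Two carbon-carbon bonds form, a carbon-carbon bond breaks and a carbon-carbon double bond becomes a single bond: this step and the other members of its class, steps that start from one molecule, taken from a public data set and computed anew, share this pattern of bonds. The sorting looks at the changing bonds and at which of them share an atom, at nothing beyond in the molecule; the members hold up to 10 non-hydrogen atoms.

What is the reactant, then? It is an open-chain ketone. Its carbonyl carbon is C4, which bears the oxygen and a methyl group and is bonded to C2. You find one hydrogen and a methyl group on C2, and its remaining neighbour is C7. The double bond joins C7 to C3, drawn cis, with one hydrogen on each of these two carbons and a methyl group on C3.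

Now take the changes label by label. C2-C4 breaks and C7-C4 forms, which puts the acetyl group on C7. C3-C2 forms, and C7-C3 drops to a single bond. What is new in the product? You get a three-membered carbon ring of C2, C3 and C7, with the acetyl group on C7 and one methyl group each on C2 and C3. And at the saddle point? There the reacting atoms C2, C3, C4 and C7 form a ring of four atoms.

Measured from the minimum at the reactant end of the path, the two barriers share one level, B3LYP-D3(BJ)/def2-SVP in the gas phase, which also gave geometries and harmonic frequencies; in this class one molecule passes through the saddle point. At absolute zero the vibrations still hold energy, the zero-point energy; its change up to the saddle point corrects the electronic barrier. The electronic barrier of this step, 78.9 kcal/mol, becomes 76.9 kcal/mol with zero-point energy: the correction amounts to -2.0 kcal/mol. 257 of this class's steps give a median correction of -2.0 kcal/mol; their middle four fifths span -3.1 kcal/mol to -1.3 kcal/mol; the step told here lies inside that range. With only the electronic barrier of a further step in hand: take off 2.0 kcal/mol, keep 1.1 kcal/mol as margin; at least four of five counted steps lay inside. For this step the median correction gives 76.9 kcal/mol, the computed barrier 76.9 kcal/mol: a gap of 0.0 kcal/mol, inside the margin.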